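Groups first, as drawn in `FC(F)[C@@:2]12O[C@@H:7]([CH:9]=[CH:3]1)[C:8](C(F)(F)F)=[C:5]2C(F)(F)F>>FC(F)[c:2]1o[cH:7][c:8](C(F)(F)F)[c:5]1C(F)(F)F.[CH:3]#[CH:9]`: the bridgehead C2 carries a difluoromethyl group, the other bridgehead C7 carries one hydrogen, C3 and C9 carry one hydrogen each, and C5 and C8 each carry a trifluoromethyl group. As drawn, from left to right, this step is a retro-Diels-Alder loss of an alkyne from a 7-oxanorbornadiene to a furan. The reactant `FC(F)[C@:2]12[CH:3]=[CH:9][C@H:7](O1)[C:8](C(F)(F)F)=[C:5]2C(F)(F)F` is one bicyclic molecule whose bridgeheads C2 and C7 are joined in three ways: through the ring oxygen, through the two-carbon link C3 and C9, and through the two-carbon link C5 and C8, each of these links being a double bond. The product side has two molecules, the furan `FC(F)[c:2]1o[cH:7][c:8](C(F)(F)F)[c:5]1C(F)(F)F` and acetylene `[CH:3]#[CH:9]`. The ring of the furan has five atoms, one oxygen and four carbons. The acetylene is built from C3 and C9 with their hydrogens. Two bonds break: C2-C3 and C7-C9. No pair of atoms that was unconnected in the reactant is bonded on the product side. The remaining changes are changes of drawn bond order. In the drawn furan, C2-C5 rises to a double bond. C8-C7 rises to a double bond as well. C5-C8 drops to a single bond. In the acetylene, C9-C3 rises to a triple bond. C2 and C7 are stereocentres in the reactant as drawn, and neither is a stereocentre in the furan. Everything here is at B3LYP-D3(BJ)/def2-SVP in the gas phase, the geometries and harmonic frequencies too; both reaction energies are differences between the separate, relaxed molecules of the two sides, product side less reactant side; throughout this class one molecule becomes two. The electronic reaction energy of this step, 18.1 kcal/mol, becomes 14.2 kcal/mol with zero-point energy: the correction amounts to -3.9 kcal/mol. Every vibration keeps some energy even at absolute zero, its zero-point energy; two molecules made from one have fewer vibrations together than the one had. Across all classes, over 8,144 computed steps in which one molecule becomes two (none larger than 24 non-hydrogen atoms), around a median of -3.8 kcal/mol, four in five of the corrections lie from -5.0 kcal/mol to -2.4 kcal/mol; a step of an unknown class can go by this: take 3.8 kcal/mol off its electronic reaction energy, give or take 1.4 kcal/mol. In this one class 242 steps are counted: median correction -3.8 kcal/mol, four fifths of them between -4.4 kcal/mol and -3.0 kcal/mol; this step's own correction lies inside that range. To estimate the reaction energy with zero-point energy of a further step of this class, take 3.8 kcal/mol off its electronic reaction energy and allow 0.8 kcal/mol (how far that range reaches from its median); a margin here is on the correction alone, not on the reaction energy's own accuracy. The coarser rule, worked on this step, gives 14.3 kcal/mol where the calculation has 14.2 kcal/mol: 0.1 kcal/mol apart, inside the coarser rule's margin of 1.4 kcal/mol. With the class's median instead, 18.1 kcal/mol less 3.8 kcal/mol makes 14.3 kcal/mol, 0.1 kcal/mol away from the computed 14.2 kcal/mol, inside the class's margin of 0.8 kcal/mol; of the two rules neither lands nearer.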